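`CC[N:1]=[N+:8]=[N-:7].C[C:9](C(=O)C(F)(F)F)=[CH2:5]`

The bonds to make are N1-C9 and N7-C5, as the labels in `CC[N:1]=[N+:8]=[N-:7].C[C:9](C(=O)C(F)(F)F)=[CH2:5]>>CC[N:1]1[N:8]=[N:7][CH2:5][C@:9]1(C)C(=O)C(F)(F)F` show. As drawn, from left to right, this step is a 1,3-dipolar cycloaddition of an azide to an alkene. The azide partner is ethyl azide, `CC[N:1]=[N+:8]=[N-:7]`: a chain of three nitrogens, N1, N8 and N7, with the ethyl group on N1, a formal positive charge on N8 and a formal negative charge on N7. The alkene partner, `[CH2:5]=[C:9](C)C(=O)C(F)(F)F`, is a ketone with its double bond between C9 and C5. C5 is a methylene end. C9 carries a methyl group and the carbonyl group, and the carbonyl carbon in turn bears a trifluoromethyl group. On the product side, `CC[N:1]1[N:8]=[N:7][CH2:5][C@:9]1(C)C(=O)C(F)(F)F`, one molecule stands where there were two. The new bonds close a five-membered ring of N1, N8, N7, C5 and C9. N1-N8 drops to a single bond, and C9-C5 drops to a single bond. No pair of bonded atoms comes apart. The ring's one double bond lies between N8 and N7, and the product is drawn with no formal charges. N1 now holds the ethyl group, C9 and N8. C9 holds N1, C5, the methyl group and the carbonyl group, and it is drawn with a defined configuration. Only the level of the energy changes: the geometries are those of B3LYP-D3(BJ)/def2-SVP; the energies are electronic, in the gas phase; reaction energies are differences between the separate, relaxed molecules of the two sides. At M06-2X/def2-TZVP this step's reaction energy is -22.4 kcal/mol; at ωB97M-V/def2-TZVP it is -26.1 kcal/mol; that is a shift of -3.7 kcal/mol. Over 636 counted steps of this class, the same change of level shifts the reaction energy by -3.4 kcal/mol in the median, by -4.0 kcal/mol to -2.8 kcal/mol in eight of ten; this step is among those counted and lies inside that span. As to a further step of the class, the estimate of the reaction energy at ωB97M-V/def2-TZVP is the value at M06-2X/def2-TZVP less 3.4 kcal/mol; the margin is 0.6 kcal/mol, that span's farthest reach from its median; the margin tells how well the one level can stand in for the other in this class, not how accurate either is. Applied to this step, the rule turns -22.4 kcal/mol into -25.8 kcal/mol (less 3.4 kcal/mol), against -26.1 kcal/mol at ωB97M-V/def2-TZVP, a gap of 0.3 kcal/mol, inside the margin.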